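Two bonds have to be made in `CC/[N:2]=[N+:4](\C)[N-:8]C(C)=O.Cl[C:6]#[CH:3]>>CC[N:2]1[N:4](C)[N:8](C(C)=O)[CH:3]=[C:6]1Cl`: N2-C6 and N8-C3. The step drawn here, read from left to right, is a 1,3-dipolar cycloaddition of an azimine to an alkyne. Nothing breaks outright in the drawing: N2-N4 drops to a single bond, and C6-C3, a triple bond on the left, is a double bond on the right. The left side holds two molecules. The azimine is an open chain of three nitrogen atoms. N2 is one end of this chain; it carries an ethyl group and is joined by a double bond to the central N4. N4 carries a methyl group and the formal positive charge. N8, the other end, carries an acetyl group through its carbonyl carbon and bears the formal negative charge. The alkyne is chloroethyne: C6 bears the chlorine atom and C3 bears the hydrogen atom. The right side is one neutral molecule, a ring of five atoms: N2, N4, N8, C3 and C6. In it the ethyl-bearing N2 stands next to the chlorine-bearing C6, and the acetyl-bearing N8 stands next to the hydrogen-bearing C3. Each ring nitrogen is drawn with three single bonds and no formal charge. All energies are electronic energies in the gas phase; the geometries come from B3LYP-D3(BJ)/def2-SVP and stay the same at both levels; a reaction energy is the difference between the separate, relaxed molecules of the two sides. The reaction energy of this step is -67.6 kcal/mol at M06-2X/def2-TZVP, -70.6 kcal/mol at ωB97M-V/def2-TZVP, a shift of -3.0 kcal/mol. Over 413 counted steps of this class, the median shift is -2.8 kcal/mol and eight of ten fall between -3.7 kcal/mol and -1.8 kcal/mol; among those counted, this step lies inside that span. On a further step of the class, its reaction energy at M06-2X/def2-TZVP less 2.8 kcal/mol stands for the one at ωB97M-V/def2-TZVP, give or take 1.0 kcal/mol, that span's farthest reach from its median; it is the shift's spread that the margin measures: how near either level comes to the true value is another matter. Worked on this step, -67.6 kcal/mol less 2.8 kcal/mol makes -70.4 kcal/mol, where ωB97M-V/def2-TZVP gives -70.6 kcal/mol; the difference, 0.2 kcal/mol, is inside the margin.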